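`O=[C:8]1[CH:7]=[C:2](c2ccccc2)[C@H:4]1c1ccoc1`

A: A phenyl group and a furyl group sit on the reactant's ring. The ring has four members.

B: Place them for me, atom by atom.

A: C2 bears the phenyl group and is doubly bonded to C7, which holds one hydrogen. C4 bears the furyl group and one hydrogen, and it is bonded to C2 and to C8. C8 is the carbonyl carbon, bonded to C7 and C4.

B: And the step itself?

A: As drawn, it is `O=[C:8]1[CH:7]=[C:2](c2ccccc2)[C@H:4]1c1ccoc1>>O=[C:8]=[CH:7]/[C:2](c1ccccc1)=[CH:4]/c1ccoc1`.

B: Which bonds are involved?

A: C8-C4 breaks. C8-C7 rises to a double bond, C2-C4 rises to a double bond, and C7-C2 drops to a single bond. As drawn, from left to right, this step is an electrocyclic ring opening of a cyclobutenone to a vinylketene.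

B: What would one expect from these structures for the barrier?

A: The forecaster reasoned that the phenyl and furyl groups would both come into conjugation with the new double bond. It thought that this should lower the transition state. It reasoned that the forming ketene would gain from the oxygen lone pairs. It expected a barrier below that of a bare ring.

B: And the position of the saddle point?

A: The forecaster expected a reaction that would be exothermic or nearly thermoneutral. It reasoned that the transition state should then be roughly central. The breaking bond should be stretched but not fully broken there.

B: One stage or several?

A: The forecaster pictured the bond breaking and the turning of the substituents as one motion, so it expected a single concerted stage.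

B: On what terms do we count energies along the path?

A: Unless something else is named, an energy here is an electronic energy at B3LYP-D3(BJ)/def2-SVP in the gas phase, and a barrier is counted from the minimum at the reactant end of the path. Charges are IAO charges and bond orders are Wiberg bond orders in the IAO basis.

B: Where does C8-C4 stand on the climb?

A: In the calculation, at 23% of the stretch of the path in which the bonds change the electronic energy at B3LYP-D3(BJ)/def2-SVP in the gas phase is 12.0 kcal/mol above the minimum at the reactant end of the path, with C8-C4 at 1.77 Å (bond order 0.76).

B: Where does the transition state lie?

A: By the calculation, the transition state lies at 57% of the stretch of the path in which the bonds change. The blind forecast that the transition state would be central holds: judged by how far the bond change has come at the transition state, 58% (under 40% early, over 60% late), the transition state is central; the per cent of the stretch says where it lies on the way, which is another measure.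

B: How high is that saddle point?

A: The calculation finds a barrier in electronic energy above the minimum at the reactant end of the path at ωB97M-V/def2-TZVP//B3LYP-D3(BJ)/def2-SVP in the gas phase that comes to 24.7 kcal/mol. Beside it stands a barrier in electronic energy above the minimum at the reactant end of the path at B3LYP-D3(BJ)/def2-SVP in the gas phase that comes to 20.5 kcal/mol. The blind forecast of 27.0 kcal/mol for the barrier in electronic energy above the minimum at the reactant end of the path at B3LYP-D3(BJ)/def2-SVP in the gas phase was 6.5 kcal/mol too high.

B: And the shape of the path?

A: The blind forecast that the path would run in one stage holds: the path has a single stage.

B: What does C8-C4 look like on the descent?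

A: Along the computed path, at 75% of the stretch of the path in which the bonds change the electronic energy at B3LYP-D3(BJ)/def2-SVP in the gas phase is 17.3 kcal/mol above the minimum at the reactant end of the path, with C8-C4 at 2.29 Å (bond order 0.20). The point at 75% of that stretch is not the path's end: its energy stands 17.8 kcal/mol above the minimum at the product end of the path. The step has a reaction energy of -0.5 kcal/mol in electronic energy between the minima at the two ends of the path at B3LYP-D3(BJ)/def2-SVP in the gas phase.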